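Start with the groups on and next to the reacting atoms, read from this step as drawn: `C[C:5](=O)[N:7](C)[CH:6](O)[OH:9]>>C/[N:7]=[CH:6]\O.C[C:5](=O)[OH:9]`. Its class: steps of two public data sets, computed anew, in which bonds between the same elements form, break and change their order in the same pattern.

The reactant, `C[C:5](=O)[N:7](C)[CH:6](O)[OH:9]`, is an amide: N7 carries a methyl group, the acetyl carbon C5 and the carbon C6, and no hydrogen. C5 is the carbonyl carbon, and besides N7 it bears a methyl group and a doubly bonded oxygen. C6 bears one hydrogen and two hydroxyl groups. The oxygen of one of these hydroxyl groups is O9; the other hydroxyl oxygen has no label and keeps its place on C6 through the step. Nothing in the drawing carries a formal charge, and neither the reactant nor either product has a ring. One molecule goes in and two come out.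

The change involves four atoms, joined in the reactant as a chain: O9 is bonded to C6, C6 to N7, and N7 to C5. C5-O9 forms as the new bond. N7-C5, the amide bond, breaks. C6-O9 breaks in the same step. C6-N7 rises to a double bond. No hydrogen changes its atom as drawn, and O9 keeps its own. At the saddle point the reacting atoms form a ring of four atoms.

New in the products: C5 now bears O9 in place of N7, which makes `CC(=O)O`, acetic acid; the double bond C6-N7 makes `C/[N:7]=[CH:6]\O`, in which N7 bears its methyl group and C6 its hydrogen and the unlabelled hydroxyl group.

Geometries from B3LYP-D3(BJ)/def2-SVP; on them electronic energies in the gas phase, barriers from the minimum at the reactant end of the path. The barrier of this step: 58.2 kcal/mol at M06-2X/def2-TZVP; 54.8 kcal/mol at ωB97M-V/def2-TZVP; the move, -3.4 kcal/mol. For that change the class's median is -3.2 kcal/mol over 143 steps computed alike; eight of ten lie between -3.8 kcal/mol and -2.0 kcal/mol; this step lies inside that span. For a next step of this class computed alike: add the class's median to the barrier at M06-2X/def2-TZVP and allow for 1.2 kcal/mol: in eight of ten or more of these steps the sum lay that near the barrier at ωB97M-V/def2-TZVP. For this step the sum is 55.0 kcal/mol and the barrier at ωB97M-V/def2-TZVP 54.8 kcal/mol: 0.2 kcal/mol apart, within the allowance; taken as it is, the barrier at M06-2X/def2-TZVP misses that at ωB97M-V/def2-TZVP by 3.4 kcal/mol; this step is itself among the 143 steps counted.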